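Question: in `C=[C:3]1[C-:1]=[NH+:2]C(=O)[CH:7]1N>>C=[C:3]=[C:1]1[NH:2]C(=O)[CH:7]1N`, C7-C1 has to be made and C7-C3 broken; what does this take at the reacting atoms, and how large is the barrier of the step?

The bonds that change in this step: a carbon-carbon bond forms, a carbon-carbon bond breaks, a carbon-carbon single bond becomes a double bond and a carbon-nitrogen double bond becomes a single bond; the members of its class, steps that start from one molecule, drawn from a public data set and recomputed here, share this pattern. Membership goes by the changing bonds and by which of them share an atom, not by what else the molecule bears; the largest member has 9 non-hydrogen atoms.

The reactant is a five-membered ring of C3, C1, N2, the carbonyl carbon and C7, and both of its formal charges lie in that ring: C1 bears the negative charge and no hydrogen, N2 bears the positive charge and one hydrogen, and a double bond joins the two. C3 carries an exocyclic methylene group by a double bond and is singly bonded to C1 and to C7. C7 bears one hydrogen and an amino group, and its other ring neighbour is the carbonyl carbon, which is bonded to N2. C7-C3 breaks and C7-C1 forms: C7 exchanges C3 for C1 as its carbon partner. N2-C1 drops to a single bond, and C1-C3 rises to a double bond. At the saddle point three of the four labelled atoms form a ring, and the other labelled atom lies outside it. The product is a four-membered ring of C1, N2, the carbonyl carbon and C7, with no formal charge on any atom. C3 now stands outside the ring, double-bonded to both C1 and the methylene carbon, and N2 is a neutral nitrogen bearing one hydrogen.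

B3LYP-D3(BJ)/def2-SVP for energies, geometries and harmonic frequencies alike, an ideal gas at 298.15 K and 1 atm; in this class one molecule passes through the saddle point, and barriers count from the minimum at the reactant end of the path. From electronic to Gibbs free energy a barrier adds three changes: zero-point energy, thermal enthalpy, and entropy times minus the temperature. For this step the calculation gives 55.0 kcal/mol in electronic energy and 51.8 kcal/mol in free energy: its correction is -3.2 kcal/mol. The entropy term alone comes to -0.8 kcal/mol: a single molecule keeps its translation and nearly all its rotation on the way to the saddle point. 114 steps counted for the class: a median correction of -1.3 kcal/mol, four in five between -2.2 kcal/mol and -0.5 kcal/mol; this step's correction lies under that range. An estimate for a further step of the class: its electronic barrier with 1.3 kcal/mol taken off, give or take 0.9 kcal/mol; at least four counted steps in five bear that out. Here: 53.7 kcal/mol with the median correction, 51.8 kcal/mol by the calculation: 1.9 kcal/mol apart, outside the margin.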